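`O=c1o[cH:1][cH:9][cH:2][cH:3]1.c1cc([CH:7]=[CH2:4])ccn1>>O=C1O[C@H:1]2[CH:9]=[CH:2][C@@H:3]1[C@H:7](c1ccncc1)[CH2:4]2`

`O=c1o[cH:1][cH:9][cH:2][cH:3]1.C1CC1[CH:7]=[CH2:4]>>O=C1O[C@@H:1]2[CH:9]=[CH:2][C@H:3]1[C@@H:7](C1CC1)[CH2:4]2`

Read from left to right, both reactions drawn here are of one class: each is a Diels-Alder reaction of a 2-pyrone with an alkene.

Both reactions start from the same pyrone, a six-membered ring of five carbons and one oxygen, with a carbonyl group on the carbon beside that oxygen. Going round the ring from the oxygen, the atoms are C1, C9, C2, C3 and then the carbonyl carbon. The partner in each case is an alkene with one substituent and the double bond C7-C4, where C4 is the unsubstituted methylene end. In both reactions two bonds form, C3-C7 and C1-C4, and no bond breaks. In the same step C7-C4 drops to a single bond, C3-C2 drops to a single bond, C9-C1 drops to a single bond, and C2-C9 rises to a double bond.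

The one group that is changed stands on C7, one of the two alkene carbons that take a new bond. In the 4-pyridyl member that group is a pyridine ring, joined through the carbon across from its ring nitrogen; in the cyclopropyl member it is a cyclopropyl group, joined through one of its ring carbons. Each product is a bridged bicyclic lactone. Its bridgeheads C1 and C3 are linked by the ring oxygen and the carbonyl carbon on one side, by C9 and C2 on another, and by C4 and C7 on the third. The group stays on C7, the bridge carbon bonded to C3.

The geometries come from the gas phase for both media; which barrier is the lower is said only for gaps over 1.0 kcal/mol; the kind of energy and the level stay the same throughout: electronic energy, at B3LYP-D3(BJ)/def2-SVP; the two barriers have one kind of zero: the separated molecules. For the 4-pyridyl member the barrier in the gas phase is 13.6 kcal/mol, for the cyclopropyl member it is 16.4 kcal/mol, a gap of 2.8 kcal/mol with the 4-pyridyl member as the lower. The 4-pyridyl member comes to a barrier of 13.6 kcal/mol in a conductor-like polarizable continuum model of toluene, the cyclopropyl member to one of 16.5 kcal/mol; the 4-pyridyl member's is the lower by 2.9 kcal/mol. Between the gas phase and the conductor-like model of toluene the two barriers move by 0.0 kcal/mol (the 4-pyridyl member) and +0.1 kcal/mol (the cyclopropyl member): the gap (the cyclopropyl member's barrier less the 4-pyridyl member's) goes from +2.8 kcal/mol to +2.9 kcal/mol and so moves by 0.1 kcal/mol. Among 178 counted pairs that 125 reactions of the class form, a barrier's move has a median size of 0.3 kcal/mol, a gap's move one of 0.3 kcal/mol, and eight of ten gaps move by no more than 0.6 kcal/mol; counted over the 128 pairs whose gap is called in the gas phase: the same order in the conductor-like model of toluene in 120, the other order in none, too close to call in 8; this pair is one of those counted. Should a further pair of this class come up, the gap in the conductor-like model of toluene is usually found within 0.6 kcal/mol of the gap in the gas phase; a barrier by itself moves by 0.3 kcal/mol in the median, no further than a gap (0.3 kcal/mol); what is counted is how the change of medium carries through a pair, not the error of the continuum model. Worked on this pair: a move of 0.1 kcal/mol, within the 0.6 kcal/mol that eight of ten keep; the order of the two holds, with the 4-pyridyl member the lower in the gas phase as in the conductor-like model of toluene.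

How often such an estimate holds was counted on some computed cases of the class; for further cases it may hold less often.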